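`CO[B:9](OC)[CH2:6][CH:2]=[CH2:7].FC[CH:1]=[O:5]`

C7-C1 forms, B9-O5 forms and C6-B9 breaks in `CO[B:9](OC)[CH2:6][CH:2]=[CH2:7].FC[CH:1]=[O:5]>>CO[B:9](OC)[O:5][C@@H:1](CF)[CH2:7][CH:2]=[CH2:6]`.

The step drawn here, read from left to right, is an allylboration of an aldehyde.

What stands on the left? `[CH2:7]=[CH:2][CH2:6][B:9](OC)OC` is dimethyl allylboronate: B9 carries two methoxy groups and an allyl chain, which is attached through the methylene carbon C6 and runs through C2 to the terminal methylene carbon C7, with a double bond between C2 and C7. `[O:5]=[CH:1]CF` is fluoroacetaldehyde: its carbonyl carbon C1 is double-bonded to O5 and bears one hydrogen and a fluoromethyl group.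

What stands on the right? There is one molecule, `[CH2:6]=[CH:2][CH2:7][C@H:1](CF)[O:5][B:9](OC)OC`, a borate ester. B9 is bonded to three oxygens, the two of the methoxy groups and O5. C1 bears O5, a hydrogen, the fluoromethyl group and C7; it is a stereocentre, drawn with one configuration.

Which further bonds differ between the two sides? O5-C1 drops to a single bond, C7-C2 drops to a single bond, and C2-C6 rises to a double bond. The terminal methylene carbon of the product is C6.

Reaction energies are differences between the separate, relaxed molecules of the two sides; electronic energies in the gas phase are used throughout; the two levels differ in how the energy is computed, not in the structures: the geometries are those of B3LYP-D3(BJ)/def2-SVP.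

This step's reaction energy is -49.2 kcal/mol at B3LYP-D3(BJ)/def2-SVP and -43.2 kcal/mol at B3LYP-D3(BJ)/def2-TZVP; the shift is +6.0 kcal/mol.

Among the 98 steps counted for this class, the shift has a median of +6.1 kcal/mol, eight of ten from +5.1 kcal/mol to +6.9 kcal/mol; this step, one of those counted, lies inside that span.

For a further step of this class, add 6.1 kcal/mol to the value at B3LYP-D3(BJ)/def2-SVP, and the result estimates that step's reaction energy at B3LYP-D3(BJ)/def2-TZVP; 1.0 kcal/mol is the margin, as far as that span reaches from the median; the margin tells how well the one level can stand in for the other in this class, not how accurate either is.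

For this step the rule yields -49.2 kcal/mol plus 6.1 kcal/mol, that is -43.1 kcal/mol; at B3LYP-D3(BJ)/def2-TZVP the calculation gives -43.2 kcal/mol, 0.1 kcal/mol away, inside the margin.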